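The step `CC(C)O[CH2:4][C:9][O:6]C>>CC(C)O/[CH:4]=[CH:9]/[O:6]C` needs one new bond and the loss of one old one: H4-C9 forms and H4-C4 breaks. As drawn, from left to right, this step is a 1,2-shift of hydrogen in a singlet carbene. The drawing shows what each atom starts with. C9 carries two substituents, the methoxy oxygen O6 and the neighbouring C4. C4 carries the isopropoxy oxygen and two hydrogens, one of them H4. In the product the former H4 stands on C9, each of the two carbons holds one hydrogen and one oxygen, and C4-C9 rises to a double bond. A single molecule enters the step, so the count involves no separated partners.

How high is the barrier to this hydrogen shift? From which minimum is it counted, and on which level of theory? How far does the figure move when the level is exchanged, and where does the step end?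

Any figure needs its terms first. For all that comes next, unless the sentence names something else, read every energy as electronic energy at ωB97M-V/def2-TZVP on geometries from B3LYP-D3(BJ)/def2-SVP in the gas phase and every barrier as measured from the reactant at its lowest located minimum. On these terms the reactant `CO[C]COC(C)C` faces a barrier of 16.6 kcal/mol at ωB97M-V/def2-TZVP//B3LYP-D3(BJ)/def2-SVP in the gas phase, in electronic energy, above the reactant at its lowest located minimum.

That answer belongs to one zero. Traced back from the saddle point, the path ends on the reactant side in a minimum, and this end point is a starting point of its own. The saddle point stays the same; the zero moves. The step then carries a barrier of 17.3 kcal/mol at ωB97M-V/def2-TZVP//B3LYP-D3(BJ)/def2-SVP in the gas phase, in electronic energy, above the minimum at the reactant end of the path.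

The level of theory comes next, with the structures left untouched and the energies evaluated anew. On the geometries optimised at B3LYP-D3(BJ)/def2-SVP, the saddle point's and those of the minima on both sides, the barrier in electronic energy above the reactant at its lowest located minimum in the gas phase comes to 16.6 kcal/mol at B3LYP-D3(BJ)/def2-SVP, 18.7 kcal/mol at B3LYP-D3(BJ)/6-31G(d), 14.1 kcal/mol at PBE0-D3(BJ)/def2-SVP, 14.5 kcal/mol at PBE0-D3(BJ)/def2-TZVP and 16.6 kcal/mol at ωB97M-V/def2-TZVP.

Each of these can be set against the level that supplied the geometries. The first comparison keeps the functional and exchanges the basis: going from B3LYP-D3(BJ)/def2-SVP to B3LYP-D3(BJ)/6-31G(d)//B3LYP-D3(BJ)/def2-SVP, in electronic energy in the gas phase, raises the barrier, counted from the reactant at its lowest located minimum, by 2.1 kcal/mol. The second exchanges the functional and keeps the basis: going from B3LYP-D3(BJ)/def2-SVP to PBE0-D3(BJ)/def2-SVP//B3LYP-D3(BJ)/def2-SVP, in electronic energy in the gas phase, lowers the barrier, counted from the reactant at its lowest located minimum, by 2.5 kcal/mol. The third exchanges both: going from B3LYP-D3(BJ)/def2-SVP to PBE0-D3(BJ)/def2-TZVP//B3LYP-D3(BJ)/def2-SVP, in electronic energy in the gas phase, lowers the barrier, counted from the reactant at its lowest located minimum, by 2.1 kcal/mol.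

What remains is the far end of the path, the product `C[O:6]/[CH:9]=[CH:4]/OC(C)C`, with its new double bond and its hydrogen on C9. The step shows a reaction energy of -50.7 kcal/mol at B3LYP-D3(BJ)/def2-SVP in the gas phase, in electronic energy, between the minima at the two ends of the path. The step has a reaction energy of -45.9 kcal/mol at ωB97M-V/def2-TZVP//B3LYP-D3(BJ)/def2-SVP in the gas phase, in electronic energy, between the minima at the two ends of the path.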